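Notes to self on the hydrogen shift in `[H]/N=C\C(N)=[NH+]/[CH2-]`, starting at the reactant end, where every bond is still as drawn.

With labels the reactant is `[H]/N=[CH:9]\[C:3](N)=[NH+:2]/[CH2-:5]`. Reading the chain: C5 is the terminal methylene carbon and carries the formal negative charge. It is bonded to N2, which carries the formal positive charge and one hydrogen. N2 is drawn with a double bond to C3. C3 also holds an amino group and is bonded to C9. C9 is the imine carbon, drawn with a double bond to its own nitrogen, and it carries H9. The product is `N=[C:9]=[C:3](N)[NH:2][CH3:5]`. There the former H9 sits on C5, which has become a methyl carbon, N2 is neutral, and C9 is drawn with double bonds on both sides.

What has to happen, read off the drawings: C9-H9 breaks and C5-H9 forms. C3-C9 rises to a double bond, and N2-C3 drops to a single bond. The atoms involved are H9, C9, C3, N2 and C5, so the transition state is a ring of five atoms, with H9 passing between the two ends of a four-atom chain.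

Questions to carry along the path. Where in the stretch of bond changes does the transition state lie? How far has each of the two bonds to H9 come there? Does the transfer run in one go, or is there a stop on the way? How high is the barrier?

Conventions, once: bond orders are Wiberg bond orders in the IAO basis. For the energies, what follows is electronic energy at B3LYP-D3(BJ)/def2-SVP in the gas phase wherever nothing else is named, with each barrier counted from the minimum at the reactant end of the path.

The thing to look at in the opening part of the stretch is the gap between H9 and C5, set against the bond that still holds H9 on C9. The calculation gives this point: 24% into the stretch of the path in which the bonds change, the electronic energy at B3LYP-D3(BJ)/def2-SVP in the gas phase stands at 19.1 kcal/mol above the minimum at the reactant end of the path; C5-H9 is 2.04 Å long (bond order 0.08), C9-H9 is 1.13 Å long (0.84).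

Next, look for the top of the profile and check where H9 stands between its two carbons. According to the calculation, the transition state lies at 56% of the stretch of the path in which the bonds change. At that place, 56% into the stretch of the path in which the bonds change, the electronic energy at B3LYP-D3(BJ)/def2-SVP in the gas phase stands at 28.4 kcal/mol above the minimum at the reactant end of the path; C5-H9 is 1.48 Å long (bond order 0.42), C9-H9 is 1.36 Å long (0.50).

On the two bonds to H9, the calculation finds that at the transition state, C9-H9 and C5-H9 are about equally far along. Their midpoints are given as follows: C9-H9 is half changed at 57% of the stretch of the path in which the bonds change, and C5-H9 is half changed at 58% of that stretch.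

As for the place of the saddle point, judged by how far the bond changes have come, the transition state is central. On the question of a stop on the way, the path runs in one stage.

That leaves the height. The calculation gives a 28.4 kcal/mol barrier in electronic energy above the minimum at the reactant end of the path at B3LYP-D3(BJ)/def2-SVP in the gas phase. A single point on the same geometry gives a 26.9 kcal/mol barrier in electronic energy above the minimum at the reactant end of the path at ωB97M-V/def2-TZVP//B3LYP-D3(BJ)/def2-SVP in the gas phase.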